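Start with the groups on and next to the reacting atoms in the drawing: `C[C:8](=[O:4])[C:3](C1OCCO1)=[C:2]=[O:10].C[CH:7]=[O:6]>>C[C:8]1=[C:3](C2OCCO2)[C:2](=[O:10])[O:6][C@@H:7](C)[O:4]1`. As drawn, from left to right, this step is a [4+2] cycloaddition of an alpha-oxoketene with a carbonyl compound to a 1,3-dioxin-4-one.

On the left stands a ketene whose cumulated unit runs through C3, C2 and O10. C3 carries a dioxolane ring, attached through the ring carbon that lies between the two ring oxygens, and C3 is also bonded to C8. C8 is a ketone carbon: it bears a methyl group and is double-bonded to O4. The other molecule is acetaldehyde, where C7 bears a methyl group and a hydrogen and is double-bonded to O6. The product is one neutral molecule with a new six-membered ring made of four carbons and two oxygens. On the product side, O4-C7 and C2-O6 are the new bonds, and no bond is gone outright. O4-C8 drops to a single bond, C7-O6 drops to a single bond, and C3-C2 drops to a single bond, while C8-C3 rises to a double bond. C7 now sits between O4 and O6 with its methyl group and hydrogen, and it is the one stereocentre drawn. C2 is now a carbonyl carbon bonded to O6, and C8 is a ring alkene carbon bonded to O4 and bearing the methyl group.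

The energies are electronic, in the gas phase; each reaction energy is taken between the separate, relaxed molecules of the two sides; one set of geometries, optimised at B3LYP-D3(BJ)/def2-SVP, serves both levels. At B3LYP/def2-SVP this step's reaction energy is -29.9 kcal/mol; at B3LYP-D3(BJ)/def2-SVP it is -34.6 kcal/mol; the shift is -4.7 kcal/mol. For this class (473 counted steps), shifts run from -7.6 kcal/mol to -4.3 kcal/mol in eight cases of ten, with a median of -6.1 kcal/mol; this step, one of those counted, lies inside that span. On a further step of the class, the class's rule gives that step's reaction energy at B3LYP-D3(BJ)/def2-SVP as the one at B3LYP/def2-SVP less 6.1 kcal/mol, with a margin of 1.8 kcal/mol, that span's farthest reach from its median; the margin tells how well the one level can stand in for the other in this class, not how accurate either is. On this step: -29.9 kcal/mol less 6.1 kcal/mol gives -36.0 kcal/mol, where B3LYP-D3(BJ)/def2-SVP gives -34.6 kcal/mol, a gap of 1.4 kcal/mol, inside the margin.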